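The bonds to make in `O=[N+]([O-])c1cccc([N:6]=[N+:4]=[N-:9])c1.CS(=O)(=O)[C:7]#[N:8]>>CS(=O)(=O)[c:7]1[n:6](-c2cccc([N+](=O)[O-])c2)[n:4][n:9][n:8]1` are N6-C7 and N9-N8; what has to go is the triple bond C7-N8 and the double bond N4-N6, whose atoms stay joined inside a ring. The step drawn here, read from left to right, is a 1,3-dipolar cycloaddition of an organic azide to a cyano group. One starting molecule is an aryl azide: a benzene ring with a nitro group on one carbon and a chain of three nitrogens on the carbon meta to it. N6 is the chain nitrogen attached to the benzene ring, N4 is the central nitrogen with the formal positive charge, and N9 is the terminal nitrogen with the formal negative charge. The other starting molecule is methanesulfonyl cyanide: a sulfur carrying a methyl group, two oxygens and the cyano group, attached through C7. N8 is the cyano nitrogen, bonded to C7 alone. The two molecules join into one product, with no by-product drawn. That product is built on a five-membered ring of one carbon and four nitrogens. The azide chain supplies three ring atoms in a row, N6, N4 and N9, and the cyano group supplies the other two, C7 and N8. Outside the ring, C7 bears the sulfur of the methylsulfonyl group and N6 bears the benzene ring with its nitro group, and these two substituents stand on neighbouring ring atoms. N4, N9 and N8 carry no substituent. The formal charges of the azide chain are absent from the drawn ring. The two levels differ in how the energy is computed, not in the structures: the geometries are those of B3LYP-D3(BJ)/def2-SVP; a reaction energy is the difference between the separate, relaxed molecules of the two sides; the comparison is of electronic energies in the gas phase. This step's reaction energy is -29.2 kcal/mol at B3LYP/def2-SVP and -37.4 kcal/mol at B3LYP-D3(BJ)/def2-SVP: a shift of -8.2 kcal/mol. For this class (31 counted steps), shifts run from -8.5 kcal/mol to -5.7 kcal/mol in eight cases of ten, with a median of -6.8 kcal/mol; this step is among those counted and lies inside that span. For a further step in this class, the estimate of the reaction energy at B3LYP-D3(BJ)/def2-SVP is the value at B3LYP/def2-SVP less 6.8 kcal/mol; 1.7 kcal/mol is the margin, that span's farthest reach from its median; such a margin covers the move from one level to the other and says nothing of the error left at the second. Worked on this step, -29.2 kcal/mol less 6.8 kcal/mol makes -36.0 kcal/mol; the value computed at B3LYP-D3(BJ)/def2-SVP is -37.4 kcal/mol; the two values lie 1.4 kcal/mol apart, inside the margin; taken over unchanged, the value at B3LYP/def2-SVP would lie 8.2 kcal/mol from the one at B3LYP-D3(BJ)/def2-SVP.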